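Two methyl groups, a phenyl ring, a difluoromethyl group and one hydrogen sit on the reacting atoms of this reaction: `C/[N:7]=[N+:4](\C)[N-:3]c1ccccc1.FC(F)[C:8]#[CH:2]>>C[N:7]1[N:4](C)[N:3](c2ccccc2)[CH:2]=[C:8]1C(F)F`. The step drawn here, read from left to right, is a 1,3-dipolar cycloaddition of an azimine to an alkyne.

What is the molecule with the three nitrogens? It is an open chain, N7, N4 and N3. N7 bears a methyl group and is doubly bonded to N4. N4 bears the second methyl group and the formal positive charge, and a single bond joins it to N3. N3 bears the formal negative charge and the phenyl ring.

And the other molecule? It is a three-carbon alkyne with its triple bond between C8 and C2. C2 is the terminal carbon and bears one hydrogen. C8 bears the difluoromethyl group, a carbon with two fluorines and one hydrogen, and these fluorines stand one atom away from the reacting atoms.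

Which new bonds join the two molecules? Two bonds form, one at each end of the nitrogen chain: N7-C8 forms, linking the methyl-bearing nitrogen to the carbon with the difluoromethyl group, and N3-C2 forms, linking the phenyl-bearing nitrogen to the carbon with the hydrogen.

What happens to the bonds already there? N7-N4 drops to a single bond, and C8-C2 drops to a double bond. N4-N3 is drawn single on both sides.

What is new in the product? `CN1C(C(F)F)=CN(c2ccccc2)N1C` holds a five-membered ring of three nitrogens and two carbons, and it is drawn with no formal charges. Each reacting atom keeps its group.

On geometries from B3LYP-D3(BJ)/def2-SVP throughout: electronic energies in the gas phase, with barriers from the separated molecules.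

This step's barrier reads 9.7 kcal/mol at M06-2X/def2-TZVP and 9.2 kcal/mol at ωB97M-V/def2-TZVP, a move by -0.5 kcal/mol. The class's own record, 255 steps computed alike: a median move of -0.9 kcal/mol, eight of ten from -1.7 kcal/mol to -0.2 kcal/mol: this step lies inside that span. A next step of this class computed alike: its barrier at M06-2X/def2-TZVP plus the class's median, give or take 0.8 kcal/mol, is what to expect at ωB97M-V/def2-TZVP: it held in eight of ten or more of these steps. On this step itself 9.7 kcal/mol with the median added gives 8.8 kcal/mol, 0.4 kcal/mol from the 9.2 kcal/mol at ωB97M-V/def2-TZVP: within that allowance.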